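What lay before the forecaster was a pair of drawn structures, the list of bonds that change, and the level and medium of the calculation; no length, bond order or energy was available to it. The reactants are carbon monoxide, `[C-:4]#[O+:6]`, and the substituted urea `C[N:7](O)[C:9](N)=O`, in which N7 bears a methyl group and a hydroxy group and is bonded to the carbonyl carbon C9, which also bears an amino group. The product is the single molecule `C[N:7](O)[C:4](=[O:6])[C:9](N)=O`. Set side by side, the drawings show that C4-C9 forms, N7-C4 forms and N7-C9 breaks, so that C4 stands between N7 and C9 in the product. The three reacting atoms make a ring of three at the transition state.

The forecaster reasoned that C4 would play a double part, giving its lone pair to C9 and accepting the lone pair of N7. It thought that the substituents on N7 should leave the nitrogen a reasonable donor, and that the amino group on C9 should make that carbon a poorer electrophile than a plain ketone. The forecaster argued that N7-C9 should carry some double-bond character from amide delocalisation, so that cutting it would cost extra. It expected this delocalisation to be given up at the transition state without compensation from the product's adjoining carbonyl groups. With no catalyst and no second reagent to help, the forecaster judged that the bending and lengthening of the carbon-oxygen triple bond would add to the cost, and a large barrier was expected. On geometry, the forecaster pictured donation from N7 into carbon monoxide as the easier of the two new contacts, so that N7-C4 should be well formed at the transition state. N7-C9 was expected to be stretched beyond an amide length, clearly breaking but not gone. The forecaster concluded that making and breaking would each be about equally advanced, and it guessed a central transition state.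

The saddle point and the energies are the RGD1 data set's: electronic energies at B3LYP-D3/TZVP in the gas phase, each side as the set optimised it, each molecule on its own. The set assigned the saddle point to this reaction with a trained classifier and reports no path followed from it at a DFT level. Bond orders (Wiberg, IAO basis) and IAO charges are ours, at B3LYP-D3(BJ)/def2-SVP on the set's geometries.

The review of the calculated saddle point begins with the nitrogen-carbon contact to carbon monoxide. The optimised structure has N7-C4 measuring 1.51 Å at the transition state, with a bond order of 0.93 for N7-C4. On this distance, the forecast of 1.65 Å for N7-C4 is 0.14 Å longer than the calculated value and counts as a hit. Attention then turns to the nitrogen-carbon bond of the urea, where the geometry shows N7-C9 measuring 1.88 Å, accompanied by a bond order of 0.43 for N7-C9. The forecast of 1.80 Å for N7-C9 is 0.08 Å shorter than the calculated value and counts as a hit. The third edge of the ring appears with C4-C9 measuring 2.04 Å and a bond order of 0.34 for C4-C9. Within carbon monoxide itself the analysis assigns a bond order of 1.83 for C4-O6.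

Expressed as shares of each bond's change between the reactant and product pictures, N7-C4 has made 71% of its change in bond order, N7-C9 has made 59% of its change in bond order, and C4-C9 has made 38% of its change in bond order. For the pair that shares C9, N7-C9 is further along than C4-C9 at the transition state. Over the whole ring, the three forming and breaking bonds have made 56% of their change in bond order on average at the transition state. As to the position of the saddle point, the blind forecast that the transition state would be central holds: the saddle point is central.

The energies remain. The data set yields a reaction energy that comes to -13.5 kcal/mol. For the back reaction it has a 74.0 kcal/mol reverse barrier above the product. In the forward direction the calculation finds a barrier of 60.5 kcal/mol above the separate reactants. Regarding that height, the blind forecast of 55.0 kcal/mol for the barrier lies 5.5 kcal/mol under the calculated value.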